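`CO[C@H:3]1[C:1](=O)[CH:5]=[C:2]1C[Si](C)(C)C`

Groups first, as drawn. The ring has four members, C1, C5, C2 and C3. A methoxy group sits on C3, a trimethylsilylmethyl group sits on C2, C1 is the carbonyl carbon, and C5 carries a hydrogen.

The step as drawn: `CO[C@H:3]1[C:1](=O)[CH:5]=[C:2]1C[Si](C)(C)C>>CO/[CH:3]=[C:2](\C[Si](C)(C)C)[CH:5]=[C:1]=O`.

The step drawn here, read from left to right, is an electrocyclic ring opening of a cyclobutenone to a vinylketene.

Reading left to right, C1-C3 breaks, C1-C5 rises to a double bond, C2-C3 rises to a double bond, and C5-C2 drops to a single bond.

What would one expect from these structures alone? The forecaster reasoned that the methoxy group on C3 would donate into the breaking bond. It expected a barrier somewhat below that of a bare cyclobutenone. The forecaster judged that the trimethylsilylmethyl group on C2 would have little effect on the barrier. For the energy of the product, the forecaster weighed the gain from opening the ring against the cost of turning a ketone into a ketene. It also expected conjugation from the enol ether through to the ketene to help. These gains should nearly cancel that cost. It expected a reaction energy close to zero and very slightly uphill.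

A note on conventions: unless something else is named, an energy here is an electronic energy at ωB97M-V/def2-TZVP on geometries from B3LYP-D3(BJ)/def2-SVP in the gas phase, and a barrier is counted from the reactant at its lowest located minimum.

Start with the bare electronic climb, where the calculation gives a 25.3 kcal/mol barrier in electronic energy above the reactant at its lowest located minimum at ωB97M-V/def2-TZVP//B3LYP-D3(BJ)/def2-SVP in the gas phase.

The blind forecast of 27.0 kcal/mol for the barrier in electronic energy above the reactant at its lowest located minimum at ωB97M-V/def2-TZVP//B3LYP-D3(BJ)/def2-SVP in the gas phase lies 1.7 kcal/mol over the calculated value and counts as a hit.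

Now up the ladder of energy kinds. Zero-point energy comes in with a 23.4 kcal/mol barrier in electronic energy with zero-point energy above the reactant at its lowest located minimum at ωB97M-V/def2-TZVP//B3LYP-D3(BJ)/def2-SVP in the gas phase. The next rung holds a 23.6 kcal/mol barrier in enthalpy above the reactant at its lowest located minimum at ωB97M-V/def2-TZVP//B3LYP-D3(BJ)/def2-SVP in the gas phase.

The free energy of activation is the free-energy gap between the saddle point and the reactant, the quantity that a rate depends on.

The first version of it is a 22.5 kcal/mol barrier in free energy (harmonic, 1 atm) above the reactant at its lowest located minimum at ωB97M-V/def2-TZVP//B3LYP-D3(BJ)/def2-SVP in the gas phase. Changing the treatment of the low modes brings a 23.0 kcal/mol barrier in free energy (low modes after Grimme, 1 atm) above the reactant at its lowest located minimum at ωB97M-V/def2-TZVP//B3LYP-D3(BJ)/def2-SVP in the gas phase. For that correction on its own, going from electronic energy to free energy (low modes after Grimme, 1 atm) at B3LYP-D3(BJ)/def2-SVP in the gas phase lowers the barrier, counted from the reactant at its lowest located minimum, by 2.3 kcal/mol. The standard state comes last on the ladder, with a 22.5 kcal/mol barrier in free energy (harmonic, 1 M) above the reactant at its lowest located minimum at ωB97M-V/def2-TZVP//B3LYP-D3(BJ)/def2-SVP in the gas phase and a 23.0 kcal/mol barrier in free energy (low modes after Grimme, 1 M) above the reactant at its lowest located minimum at ωB97M-V/def2-TZVP//B3LYP-D3(BJ)/def2-SVP in the gas phase.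

Next, the zero of the count. The minimum at the reactant end of the path is a starting point of its own. Counted from there, the calculation finds a 25.3 kcal/mol barrier in electronic energy above the minimum at the reactant end of the path at ωB97M-V/def2-TZVP//B3LYP-D3(BJ)/def2-SVP in the gas phase.

Last, where the step leads.

The step carries a 1.0 kcal/mol reaction energy in electronic energy between the separate, relaxed molecules of the two sides at ωB97M-V/def2-TZVP//B3LYP-D3(BJ)/def2-SVP in the gas phase.

The blind forecast of 2.0 kcal/mol for the reaction energy in electronic energy between the separate, relaxed molecules of the two sides at ωB97M-V/def2-TZVP//B3LYP-D3(BJ)/def2-SVP in the gas phase lies 1.0 kcal/mol over the calculated value and counts as a hit.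

The path carries a 2.3 kcal/mol reaction energy in electronic energy between the minima at the two ends of the path at ωB97M-V/def2-TZVP//B3LYP-D3(BJ)/def2-SVP in the gas phase.

The path also has a 1.0 kcal/mol reaction energy in electronic energy between the minima at the two ends of the path at B3LYP-D3(BJ)/def2-SVP in the gas phase.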